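`C[C-:2](C)/[NH+:1]=[CH:3]\O.[CH4:4]`

The question is how far the barrier of this step is corrected, and what margin that leaves on a further step of its class. As drawn, two methyl groups sit on C2, a hydroxyl group and one hydrogen sit on C3, and N1 between them bears one hydrogen: `C[C-:2](C)/[NH+:1]=[CH:3]\O.[CH4:4]>>C[C:2](C)([NH:1][CH2:3]O)[CH3:4]`. This step is classed by the bonds that change in it: a carbon-carbon bond forms, a carbon-hydrogen bond forms, a carbon-hydrogen bond breaks and a carbon-nitrogen double bond becomes a single bond; the other members are steps that start from two molecules, taken from a public data set and computed anew, that share this pattern. For the class it counts which bonds change and which of them share an atom, nothing else in the molecules; no member has more than 10 non-hydrogen atoms.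

One molecule, `C[C-:2](C)/[NH+:1]=[CH:3]\O`, is an open chain of C2, N1 and C3 with two formal charges: C2 carries the negative charge, N1 carries the positive charge, and N1 is doubly bonded to C3. The two charges cancel, and the molecule is neutral overall. The other molecule, `[CH4:4]`, is methane, with C4 at its centre and H4 as one of its four hydrogens. Methane is split across the two ends of the chain: the C4-H4 bond breaks, the new C2-C4 bond joins its methyl group to C2, and the new C3-H4 bond joins its hydrogen to C3. In the product `C[C:2](C)([CH3:4])[NH:1][CH2:3]O`, uncharged throughout, C2 bears three methyl groups and N1, N1 bears one hydrogen, and C3 bears the hydroxyl group and two hydrogens, the former H4 among them.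

In this class two molecules meet at the saddle point; level, geometries and harmonic frequencies: B3LYP-D3(BJ)/def2-SVP; ideal gases, 298.15 K, 1 atm each; barriers count from the separated molecules. Zero-point energy, thermal enthalpy and entropy all change on the way up; the first two changes, and minus the temperature times the third, make the electronic barrier a free energy of activation. In free energy the barrier of this step reads 37.9 kcal/mol, in electronic energy 28.8 kcal/mol: they differ by the correction, +9.1 kcal/mol. The entropy term alone comes to +10.6 kcal/mol: at the saddle point two molecules move as one unit, and free motion has turned into vibration. 64 of this class's steps give a median correction of +9.7 kcal/mol; their middle four fifths span +8.0 kcal/mol to +11.4 kcal/mol; the step told here lies inside that range. An estimate for a further step of the class: its electronic barrier and 9.7 kcal/mol on top, give or take 1.7 kcal/mol; at least four counted steps in five bear that out. Here: 28.8 kcal/mol plus 9.7 kcal/mol makes 38.5 kcal/mol, against 37.9 kcal/mol computed: 0.6 kcal/mol apart, inside the margin.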